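Student: If somebody sees only the drawn structures of this ring contraction, how high a barrier and what kind of transition state would they forecast, and how does the calculation answer?

Let us begin with what the forecaster could see. It had the two drawn structures. The reactant `N[c:8]1n[n:3][c:6](N)[o:9]1` was one of them. The product `N[C:8]1=N[N:3]1[C:6](N)=[O:9]` was the other. It also had the list of bonds that change, the method and the medium. It saw no energy, no length and no bond order from the calculation.

The drawings themselves say a good deal. The reactant is a ring of five atoms that holds one oxygen and two nitrogens, with an amino group on each of its two carbons. In the product, C8 sits in a ring of three atoms with N3 and the other ring nitrogen. C6 now stands outside that ring, still bonded to N3 and to its amino group. To get there, N3-C8 forms and C8-O9 breaks. The drawn ring bond C6-O9 rises to a double bond. The reacting atoms C8, O9, C6 and N3 make up a ring of four atoms at the transition state.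

From these drawings the forecaster reasoned that the step should be costly. It reasoned that the reactant would enjoy the delocalization of its five-membered ring, helped by the two amino groups, and that the product would give all of this up for a small ring. The forecaster mistakenly argued that the amino groups would do little for the product, where in fact one gives amide resonance with the new carbonyl and the other is conjugated with the ring C=N bond. It therefore expected a strongly uphill step and a transition state lying late, close to the product in its look. For the geometry, the forecaster thought that C8-O9 should be stretched beyond its bonding range at such a transition state. The forecaster pictured N3-C8 as a contact across the ring that should by then be approaching its final length. For the barrier, it guessed a high value, since the lost delocalization, the cost of the small ring and a poorly aligned four-centre arrangement would all weigh on it.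

Now the calculation, starting with geometry. The breaking bond begins as C8-O9 at 1.37 Å at the reactant end of the path. At the saddle point the calculation gives 1.90 Å for N3-C8 and 2.27 Å for C8-O9 at the transition state. The new bond ends as N3-C8 at 1.38 Å at the product end of the path.

How far has each bond changed? A word on definitions: the charges are IAO charges and the bond orders are of Wiberg's kind, in the IAO basis, at B3LYP-D3(BJ)/def2-SVP. The calculation gives C8-O9 with a bond order of 0.10 at the transition state and N3-C8 with a bond order of 0.38. Expressed as progress, C8-O9 has covered 90% of the way to its product bond order, while N3-C8 has covered 35% of the way to its product bond order. As for the sequence, along the path N3-C8 lags behind C8-O9, and the path runs in two stages through a single transition state, with no minimum between them. The oxygen that is set free carries charge: the calculation gives O9 with a charge of -0.31 e at the reactant end of the path and then O9 with a charge of -0.57 e at the transition state.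

For the energies a convention is needed: barriers are counted from the minimum at the reactant end of the path; unless something else is named they are given in electronic energy, in the gas phase, at ωB97M-V/def2-TZVP//B3LYP-D3(BJ)/def2-SVP. The calculation gives a 59.9 kcal/mol barrier in electronic energy above the minimum at the reactant end of the path at ωB97M-V/def2-TZVP//B3LYP-D3(BJ)/def2-SVP in the gas phase. Across the whole step it gives a reaction energy of 32.2 kcal/mol in electronic energy between the minima at the two ends of the path at ωB97M-V/def2-TZVP//B3LYP-D3(BJ)/def2-SVP in the gas phase.

Now the guesses, one by one. On the place of the saddle point along the path: the blind forecast that the transition state would be late holds: the transition state is late. On the forming bond: the blind forecast of 1.70 Å for N3-C8 at the transition state came out 0.20 Å too short. On the breaking bond: the forecast of 1.98 Å for C8-O9 came out 0.29 Å too short. On the energy: the blind forecast of 66.0 kcal/mol for the barrier in electronic energy above the minimum at the reactant end of the path at ωB97M-V/def2-TZVP//B3LYP-D3(BJ)/def2-SVP in the gas phase came out 6.1 kcal/mol too high.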